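What the forecaster could see: the two drawn molecules, the list of bonds that change, the level, the medium and the questions asked. What it could not see: any geometry, any energy, any bond order. Keep that split in mind when rereading these notes.

The structures. Partner A is `C[CH:6](C)[CH3:1]`, which bears C1, H6, C6 and H1, and partner B is `C/[CH:8]=[CH:5]/N`, which bears C5 and C8. The whole step is `C/[CH:8]=[CH:5]/N.C[CH:6](C)[CH3:1]>>C[C:6](C)=[CH2:1].C[CH2:8][CH2:5]N`. On partner A, C6 is the branched carbon: it bears H6, two methyl groups and C1, and C1 is a methyl carbon that bears H1. On partner B, C5 carries the amino group and C8 carries a methyl group. Reading the list of changes: C6-H6 breaks and C1-H1 breaks, while H6-C5 forms and H1-C8 forms. C6-C1 rises to a double bond and C5-C8 drops to a single bond. The products are `C=C(C)C` and `CCCN`. The reacting atoms form a ring of six atoms at the saddle point.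

Now the forecast, in short. The forecaster reasoned that moving two hydrogens between neutral hydrocarbons in a single cyclic step should be costly, since two strong bonds from carbon to hydrogen would have to be loosened at once. It reasoned that the substituents should soften this. The tertiary C6 was expected to stabilise partial positive charge as H6 leaves with hydride-like character. The amino group on C5 was expected to make C8 the end of the double bond that takes H1 with proton-like character. The forecaster concluded that this push-pull pairing would bring the barrier down from the unsubstituted case, but that the barrier would still be high. For H1, the forecaster pictured a transfer roughly midway at the saddle point, with the breaking bond to C1 expected to be a little shorter than the forming bond to C8. With the other hydrogen's transfer counted in, the forecaster judged that the geometry would lie near the midpoint between reactants and products.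

Then the calculation, item by item, starting with geometry. For H1 on the side it leaves, the starting point is a C1-H1 distance of 1.10 Å at the reactant end of the path. The optimised saddle point has a C1-H1 distance of 1.50 Å at the transition state. On that length: the forecast of 1.38 Å for C1-H1 came out 0.12 Å too short, which counts as a hit. On the side where H1 arrives, the same structure shows an H1-C8 distance of 1.30 Å. The forecast of 1.42 Å for H1-C8 came out 0.12 Å too long, which counts as a hit. The guess that C1-H1 would be a little shorter than H1-C8 did not hold, though: the breaking bond came out longer than the forming bond. For my own reference, the other hydrogen sits with a C6-H6 distance of 1.31 Å and an H6-C5 distance of 1.45 Å. The motion across the saddle point belongs to a single imaginary frequency of 1425i cm-1.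

Energy next; the convention needs stating once: barriers are counted from the complex of the two partners; unless something else is named they are given in electronic energy, in the gas phase, at M06-2X/def2-TZVP//B3LYP-D3(BJ)/def2-SVP. The step comes out with a reaction energy of 3.7 kcal/mol in electronic energy between the minima at the two ends of the path at M06-2X/def2-TZVP//B3LYP-D3(BJ)/def2-SVP in the gas phase. Splitting the cost between the two molecules, the electronic distortion energy of partner A at B3LYP-D3(BJ)/def2-SVP in the gas phase, 59.3 kcal/mol, is larger than that of partner B, 18.8 kcal/mol. The bookkeeping closes: the 59.3 kcal/mol of electronic energy to distort partner A, the 18.8 kcal/mol of electronic energy to distort partner B and the electronic interaction energy of -30.1 kcal/mol between them add up to the barrier of 48.0 kcal/mol in electronic energy above the separated molecules at B3LYP-D3(BJ)/def2-SVP in the gas phase. From the other starting point, the climb amounts to a 59.0 kcal/mol barrier in electronic energy above the complex of the two partners at M06-2X/def2-TZVP//B3LYP-D3(BJ)/def2-SVP in the gas phase. As for the height, the blind forecast of 46.0 kcal/mol for the barrier in electronic energy above the complex of the two partners at M06-2X/def2-TZVP//B3LYP-D3(BJ)/def2-SVP in the gas phase came out 13.0 kcal/mol too low.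

Finally, how far along the bonds are. A note on definitions: the charges are IAO charges and the bond orders are of Wiberg's kind, in the IAO basis, at B3LYP-D3(BJ)/def2-SVP. Bond by bond, C1-H1 has made 60% of its change in bond order at the transition state, and H1-C8 has made 59% of its change in bond order. For the other hydrogen, C6-H6 has made 44% of its change in bond order, and H6-C5 has made 43% of its change in bond order. Charge moved between the molecules: partner A has given up 0.05 e of charge at the transition state. The analysis also reports a synchronicity of 0.90 at the transition state. On average the four forming and breaking bonds stand at 52% of their change in bond order at the transition state. Where the saddle point lies on the path: the blind forecast that the transition state would be central holds: the transition state is central.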